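In `CC(C)(C)[C:9]([CH+][C:5](C)=[CH2:2])=[CH2:6]>>CC(C)(C)[C:9]1=C[C+:5](C)[CH2:2][CH2:6]1` the one bond to make is C2-C6, joining the two methylene ends of the cation. Nothing is drawn as breaking outright, yet C2-C5 drops to a single bond and C9-C6 drops to a single bond as well. The step drawn here, read from left to right, is a 4 pi electrocyclic ring closure of a pentadienyl cation.

Now the groups around those atoms. C9 carries a tert-butyl group and C5 carries a methyl group, while the carbon between them bears one hydrogen and, as drawn, the positive charge. C2 and C6 carry no substituent at all. The product, `C[C+:5]1C=[C:9](C(C)(C)C)[CH2:6][CH2:2]1`, has a five-membered ring, with the positive charge drawn on C5 and a double bond running from C9 to the carbon that was central.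

A few things cannot be read off the drawing. How close do the two methylene ends have to come before the ring is committed? How much of the two old double bonds is left at that moment? Does charge gather on the methylene ends on the way? How high is the climb, and where does the step end?

The optimised geometry has C2-C6 measuring 2.50 Å at the transition state; next comes C2-C6 measuring 1.53 Å at the product end of the path. The charges are IAO charges and the bond orders are of Wiberg's kind, in the IAO basis, at B3LYP-D3(BJ)/def2-SVP. The new bond appears as C2-C6 with a bond order of 0.28 at the transition state, and C2-C6 stands at 17% of its change in bond order. The two old double bonds stand as C2-C5 with a bond order of 1.49 and C9-C6 with a bond order of 1.49. The saddle point is early, and the path has a single stage.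

On the charge question, one methylene end opens with a charge of -0.14 e on C2 at the reactant end of the path and then has a charge of -0.15 e on C2 at the transition state. The other end opens with a charge of -0.15 e on C6 at the reactant end of the path and then has a charge of -0.16 e on C6 at the transition state.

Now the climb. Energies are given in electronic energy at ωB97M-V/def2-TZVP//B3LYP-D3(BJ)/def2-SVP in the gas phase, unless something else is named, and a barrier is counted from the reactant at its lowest located minimum. On the geometries optimised at B3LYP-D3(BJ)/def2-SVP, the saddle point's and those of the minima on both sides, the barrier in electronic energy above the reactant at its lowest located minimum in the gas phase comes to 2.5 kcal/mol at B3LYP-D3(BJ)/def2-SVP, 2.4 kcal/mol at B3LYP-D3(BJ)/def2-TZVP, 2.6 kcal/mol at M06-2X/6-311+G(d,p), 2.1 kcal/mol at ωB97X-D/def2-SVP and 1.4 kcal/mol at ωB97M-V/def2-TZVP. Does a solvent move it? Going from the gas phase to the SMD (solvation model based on density) continuum model of acetonitrile at B3LYP-D3(BJ)/def2-SVP, in electronic energy, moves the barrier, counted from the reactant at its lowest located minimum, by 0.3 kcal/mol, which counts as about the same. The step closes with a reaction energy in electronic energy between the separate, relaxed molecules of the two sides at ωB97M-V/def2-TZVP//B3LYP-D3(BJ)/def2-SVP in the gas phase that comes to -44.3 kcal/mol.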